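`C=CC[N+:4](=[CH2:3])[O-:7].N#C[C:8](C#N)=[CH2:2]`

Let us start with the ring of five atoms in which the bonds change, and go round it on the board: N4, C3, C2, C8, O7, and back to N4. Three of these atoms come from one partner and two from the other. The reaction as drawn is `C=CC[N+:4](=[CH2:3])[O-:7].N#C[C:8](C#N)=[CH2:2]>>C=CC[N:4]1[CH2:3][CH2:2][C:8](C#N)(C#N)[O:7]1`.

The step drawn here, read from left to right, is a 1,3-dipolar cycloaddition of a nitrone to an alkene.

Take the left side one molecule at a time. In `C=CC[N+:4](=[CH2:3])[O-:7]` the nitrogen N4 carries a formal positive charge and three neighbours: the allyl group, the methylene carbon C3, joined to it by a double bond, and O7, joined by a single bond and carrying a formal negative charge. The allyl group keeps its own carbon-carbon double bond on both sides of the arrow, and it stands outside the ring. In `[CH2:2]=[C:8](C#N)C#N` the methylene carbon C2 is double-bonded to C8, and C8 bears both cyano groups. Neither cyano group joins the ring; both stay on C8 in `C=CCN1CCC(C#N)(C#N)O1`.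

Now the right side. Two bonds form: C3-C2 forms between the two methylene carbons, and O7-C8 forms between the oxygen and the carbon that bears the cyano groups. C3-N4 drops to a single bond, and C2-C8 drops to a single bond. The formal charges on N4 and O7 are gone from the drawing of the product, where these atoms, with C3, C2 and C8, close up into a ring, with the allyl group on N4.

Some questions stand open on the board. Where on the path does the transition state lie? How high is the barrier? Do the bonds change together or one after the other?

Before any numbers go up, we fix two conventions. Energies are given in electronic energy at B3LYP-D3(BJ)/def2-SVP in the gas phase, unless something else is named, and a barrier is counted from the complex of the two partners. The bond orders are of Wiberg's kind, in the IAO basis and the charges are IAO charges.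

Now we walk the path from the reactant end. On the board we keep two gaps in view, C3 to C2 and O7 to C8, the two distances between the partners. In the calculated path, 26% into the stretch of the path in which the bonds change, the electronic energy at B3LYP-D3(BJ)/def2-SVP in the gas phase stands at 5.5 kcal/mol above the complex of the two partners; C3-C2 is 2.18 Å long (bond order 0.33), O7-C8 is 2.46 Å long (0.14).

Next we look for the saddle point itself on our sketch of energy against path. The transition state lies at 34% of the stretch of the path in which the bonds change. Judged by how far the bond changes have come, the transition state is early. The climb to that saddle point comes out as a 6.2 kcal/mol barrier in electronic energy above the complex of the two partners at B3LYP-D3(BJ)/def2-SVP in the gas phase. Right beside it on the board goes a 10.1 kcal/mol barrier in electronic energy above the complex of the two partners at ωB97M-V/def2-TZVP//B3LYP-D3(BJ)/def2-SVP in the gas phase.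

Which of the two new bonds is the one to watch at the saddle point? At the transition state, C3-C2 is further along than O7-C8. And how do the changes run over the whole stretch? Along the path the bonds change in one stage. Along the path O7-C8 lags behind C3-C2. We can put a position on each of the two: C3-C2 is half changed at 36% of the stretch of the path in which the bonds change, and O7-C8 is half changed at 72% of that stretch.

We now look once more at the two distances between the partner atoms, with the ring of five in view. 74% into the stretch of the path in which the bonds change, the electronic energy at B3LYP-D3(BJ)/def2-SVP in the gas phase stands at 3.3 kcal/mol below the complex of the two partners; C3-C2 is 1.60 Å long (bond order 0.90), O7-C8 is 1.99 Å long (0.49). At 74% of that stretch the path is not yet at its end: the energy there lies 12.6 kcal/mol above the minimum at the product end of the path. The calculation gives a reaction energy in electronic energy between the minima at the two ends of the path at B3LYP-D3(BJ)/def2-SVP in the gas phase that comes to -15.9 kcal/mol.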